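`O=[S:5]1(=O)[CH2:9][CH:8]=[CH:1][CH:3]=[C:10](c2ccco2)[CH2:7]1`

What happens when this ring gives up its sulfur dioxide, and how high is the barrier? Good question; let us start with the sulfur, S5, in `O=[S:5]1(=O)[CH2:9][CH:8]=[CH:1][CH:3]=[C:10](c2ccco2)[CH2:7]1>>O=[S:5]=O.c1coc([C:10](/[CH:3]=[CH:1]\[CH:8]=[CH2:9])=[CH2:7])c1`: it bears two oxygens, and its two neighbours in the seven-membered ring are the methylene carbons C9 and C7. As drawn, from left to right, this step is a cheletropic loss of sulfur dioxide from a 2,7-dihydrothiepine 1,1-dioxide to a hexa-1,3,5-triene whose middle double bond is cis along the chain. Now look one atom further out on each side. C9 is joined to C8, and C8-C1 is a ring double bond. C7 is joined to C10, which carries a furan ring through the furan carbon next to its oxygen, and C3-C10 is the second ring double bond. C1 and C3 each bear one hydrogen and are linked by a single bond. In the step, two bonds break: C9-S5 and C7-S5. S5 leaves with both its oxygens as `O=S=O`. Along the carbon chain, C9-C8, C1-C3 and C10-C7 rise to double bonds, while C8-C1 and C3-C10 drop to single bonds. The open chain `[CH2:9]=[CH:8]/[CH:1]=[CH:3]\[C:10](=[CH2:7])c1ccco1` is new, and C9 and C7 are now its methylene ends, each bearing two hydrogens and a double bond. One level throughout, B3LYP-D3(BJ)/def2-SVP, gas phase, geometries and harmonic frequencies included; in this class one molecule passes through the saddle point; each barrier is taken from the reactant at its lowest located minimum. The zero-point energy is the vibrational energy left at absolute zero; the saddle point's share less the starting point's is added to the electronic barrier. The electronic barrier of this step, 19.6 kcal/mol, becomes 17.2 kcal/mol with zero-point energy: the correction amounts to -2.4 kcal/mol. Counted over 109 of the class's steps, the correction has a median of -2.7 kcal/mol; the middle four fifths reach from -3.0 kcal/mol to -2.5 kcal/mol; the step told here lies over that range. A margin of 0.3 kcal/mol around the electronic barrier less 2.7 kcal/mol took in at least four in five of these steps: keep it for a further step. For this step the median correction gives 16.9 kcal/mol, the computed barrier 17.2 kcal/mol: a gap of 0.3 kcal/mol, inside the margin; the margin is the longer of that range's two sides from the median, so a step beyond the end nearer the median can still lie inside it. This step's electronic barrier is better taken from ωB97M-V/def2-TZVP, which on the same geometries gives 36.7 kcal/mol.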